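A: Take the structures as drawn: `O=[C:9]1[O:8][CH2:5][C@@H:1]1c1ncco1>>O=[C:9]=[O:8].c1coc([CH:1]=[CH2:5])n1`. C1 carries the oxazole ring, attached through the ring carbon that stands between its nitrogen and its oxygen, and it also carries one hydrogen.

B: And what are its neighbours in the lactone?

A: C1 is bonded to C5, a methylene carbon, and to C9, the carbonyl carbon. C9 bears the exocyclic oxygen and O8, and O8 is bonded to C5. The atoms C1, C5, O8 and C9 make a four-membered ring.

B: What leaves, and what stays behind?

A: Carbon dioxide leaves, `O=[C:9]=[O:8]`, made up of C9, O8 and the exocyclic oxygen. What stays behind is `[CH2:5]=[CH:1]c1ncco1`, with C1 and C5 now the two carbons of a vinyl group on the oxazole ring.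

B: Which bonds must change for that?

A: Two ring bonds break: C1-C9 and C5-O8. They stand opposite each other in the ring. Of the other two ring bonds, C1-C5 rises to a double bond and O8-C9 rises to a double bond.

B: Does any bond form between atoms that were apart?

A: None does. Every pair of atoms joined in the products is already joined in the lactone.

B: And the oxazole ring and the hydrogens?

A: The oxazole ring is drawn the same on both sides, and its link to C1 stays. C5 keeps its two hydrogens and C1 keeps its one. C1 is drawn as a stereocentre in the lactone and carries no stereo mark in the product.

B: How high does the calculation put this step?

A: Energies are electronic, at B3LYP-D3(BJ)/def2-SVP; the barrier is counted from the minimum at the reactant end of the path; each number in a solvent rests on single points at the gas-phase geometries and is set against the gas phase; 0.5 kcal/mol or less counts as about the same. The calculation gives a barrier of 36.9 kcal/mol in the gas phase.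

B: Acetonitrile raises the barrier by 0.2 kcal/mol in the conductor-like model and raises it by 0.3 kcal/mol in SMD: both count as about the same as in the gas phase.

A: Toluene raises the barrier by 0.1 kcal/mol in the conductor-like model and raises it by 0.3 kcal/mol in SMD: both count as about the same as in the gas phase.

B: In the conductor-like model the barrier comes out about the same in acetonitrile and in toluene: 0.1 kcal/mol apart.

A: Charges are IAO charges.

B: The labelled atoms are C1, C5, O8 and C9 of the lactone ring as drawn: C1-C9 and C5-O8 break, while C1-C5 and O8-C9 each rise to a double bond.

A: Signs aside, the labelled atoms bear 0.25 e more charge at the transition state than at the reactant end of the path.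

B: Of every 100 steps computed alike whose labelled atoms bear over 0.10 e more charge, signs aside, at the transition state, acetonitrile in the conductor-like model lowers the barrier in 64, leaves it about the same in 20 and raises it in 16: this step is one of the 20 with about the same barrier; in SMD acetonitrile leaves this step's barrier about the same.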